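I begin with what the forecaster had in front of it. It saw the structures and the bonds that change. It saw no number from the calculation. I look at the same drawing now.

`c12cccc(c2[n:1]cc(c1O)C(=O)Nc1nccn1C)C(F)(F)F.C[CH2:2][Br:3]>>c1c2c(c(c[n+:1]([CH2:2]C)c2c(cc1)C(F)(F)F)C(=O)Nc1nccn1C)O.[Br-:3]`

What happens here is a substitution of halide by the ring nitrogen of a pyridine-type heteroarene.

I read the structures. N1 is a ring nitrogen of the substrate, bonded to two ring carbons and carrying no hydrogen. The same ring system bears a trifluoromethyl group and a hydroxyl group, and an amide links it to the methylimidazole ring. C2 is the methylene carbon of the bromoethane, bonded to a methyl group and to Br3. N1-C2 forms. C2-Br3 breaks. Two neutral molecules stand on the left. A cation and a bromide anion stand on the right.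

Now the forecaster's reasoning. It reasoned that two neutral molecules would become an ion pair with nothing to stabilise the growing charge. The forecaster expected the trifluoromethyl group to obstruct the approach and to draw electron density from N1. The carboxamide should lower the nucleophilicity of N1 somewhat. The forecaster thought the hydroxyl group would donate a little. It thought the methyl group on C2 would add some hindrance. On the other side, the forecaster reasoned that the large substrate could delocalise the positive charge. Bromide should be a good leaving group. The forecaster weighed these effects to arrive at one barrier. It expected C2-Br3 to stretch well beyond its normal length. It expected N1-C2 to stay somewhat long because the trifluoromethyl group should resist close approach.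

I turn to the calculation. I need an energy. The zero is the separated molecules, with gas-phase electronic energy, except where stated. A neural network potential named OrbMol v2 produced structures and energies.

How high is the step? The computation finds a barrier of 39.8 kcal/mol. The blind forecast of 31.0 kcal/mol for the barrier lay 8.8 kcal/mol too low. A single initial conformer underlies the barrier.

Next, the new bond. In the computed structures I find N1-C2 of length 1.49 Å in the path's last minimum, and N1-C2 measuring 1.86 Å in the transition state. The guess of 2.08 Å for N1-C2 was 0.22 Å too long.

How far have the two bonds changed at the saddle point? GFN2-xTB provided the Wiberg bond orders and the charges. The saddle point carries N1-C2 with a bond order of 0.53 in the transition structure, beside C2-Br3 with a bond order of 0.31. The three reacting atoms span an angle N1-C2-Br3 of 163° at the saddle point.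

One length remains, that of the breaking bond. In the reactant I read C2-Br3 measuring 1.95 Å at the reactant end, and the saddle point has C2-Br3 of length 2.67 Å at the saddle point. The forecast of 2.58 Å for C2-Br3 came out 0.09 Å too short. The potential approximates ωB97M-V in def2-TZVPD.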